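What could the forecaster see, and what was hidden? It had the drawn structures, the bonds that change, and the method; no energy and no computed geometry. The starting molecule is `O=[CH:5][O:7][C:9](O)(O)[CH3:8]`. In it a formyl carbon, C5, is tied through the oxygen O7 to the carbon C9, which also carries two hydroxyl groups and the methyl carbon C8. The products are `O[C:9](O)=[O:7]` and `O=[CH:5][CH3:8]`. To get there, C9-C8 breaks, C5-O7 breaks, C8-C5 forms, and C9-O7 rises to a double bond. The four atoms C5, O7, C9 and C8 close a ring.

The forecaster reasoned that the moving methyl group would be the costly part, since a saturated carbon has neither a lone pair nor a pi system to keep two partners at once. It reasoned that C8 would have to bridge C5 and C9 through two weakened bonds, and that breaking and forming bonds in a four-centre arrangement should overlap poorly. The forecaster thought the two hydroxyl groups on C9 would feed the growing double bond to O7, and that the formyl carbon would take up the methyl carbon much as a carbonyl takes up a nucleophile. In the forecaster's view this help would reduce the cost of the shift but should leave the price of the four-centre geometry standing. The forecaster judged that bond making and bond breaking would be balanced, so the transition state should be central, with both breaking bonds stretched to partial lengths.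

What has to be known before anything else? Whether there is one saddle point on one path: the path runs in one stage, and the saddle point carries a single imaginary frequency of 722i cm-1.

How far has the methyl carbon left C9? In the optimised structures the starting point is C9-C8 at 1.52 Å at the reactant end of the path, and the saddle point has C9-C8 at 2.14 Å at the transition state. The forecast of 2.05 Å for C9-C8 came out 0.09 Å too short, which counts as a hit.

And the ester linkage? The calculation finds C5-O7 at 1.32 Å at the reactant end of the path, then C5-O7 at 1.51 Å at the transition state. On this bond, the forecast of 1.95 Å for C5-O7 came out 0.44 Å too long.

Lengths alone leave open how much bonding has changed. A convention is needed: charges are IAO charges and bond orders are Wiberg bond orders in the IAO basis. By that count C9-C8 stands at 66% of its change in bond order at the transition state, while C5-O7 stands at 39% of its change in bond order. For the new bond, C8-C5 stands at 40% of its change in bond order. Over the whole set, the three forming and breaking bonds have made 49% of their change in bond order on average. As to where the saddle point lies, the blind forecast that the transition state would be central holds: the transition state is central.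

How high is the climb? For the energy a convention again: unless something else is named, an energy here is an electronic energy at B3LYP-D3(BJ)/def2-SVP in the gas phase, and a barrier is counted from the minimum at the reactant end of the path. The computed path has a 75.9 kcal/mol barrier in electronic energy above the minimum at the reactant end of the path at B3LYP-D3(BJ)/def2-SVP in the gas phase. The blind forecast of 52.0 kcal/mol for the barrier in electronic energy above the minimum at the reactant end of the path at B3LYP-D3(BJ)/def2-SVP in the gas phase came out 23.9 kcal/mol too low.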